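Here is the step on the board: `c1ccc([N-:9][N+:5]#[CH:6])cc1.C[CH:3]=[CH2:4]>>C[C@H:3]1[N:9](c2ccccc2)[N:5]=[CH:6][CH2:4]1`. Two bonds have to be made, C6-C4 and N9-C3, and the drawing breaks none outright. C4-C3 drops to a single bond. C6-N5 drops to a double bond. On the left, N9 carries the phenyl ring and a formal negative charge, N5 carries a formal positive charge, and C6 is the terminal carbon with one hydrogen. In the other partner, C3 carries the methyl group and C4 is the methylene end. On the right, C3, C4, C6, N5 and N9 stand in a ring of five atoms, with the phenyl ring on N9 and the methyl group on C3.

The step drawn here, read from left to right, is a 1,3-dipolar cycloaddition of a nitrile imine to an alkene.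

What we want from this step is its barrier. Which kind of energy do we mean when we say the barrier? From which zero do we count it? The same saddle point stands behind every answer, and we mean to write the answers down side by side.

As our convention, what follows is electronic energy at ωB97M-V/def2-TZVP on geometries from B3LYP-D3(BJ)/def2-SVP in the gas phase, with each barrier counted from the separated molecules, wherever nothing else is named. On that footing the calculation gives a barrier of 6.2 kcal/mol above the separated molecules, in electronic energy at ωB97M-V/def2-TZVP//B3LYP-D3(BJ)/def2-SVP in the gas phase.

Now we walk along the kinds of energy, one term at a time. With the zero-point energy in place we write a barrier of 7.3 kcal/mol above the separated molecules, in electronic energy with zero-point energy at ωB97M-V/def2-TZVP//B3LYP-D3(BJ)/def2-SVP in the gas phase. The enthalpy of activation is the difference in enthalpy between the saddle point and the starting molecules, with thermal energy and the pressure-volume term included beside the electronic and zero-point energy. For our step the board carries a barrier of 6.8 kcal/mol above the separated molecules, in enthalpy at ωB97M-V/def2-TZVP//B3LYP-D3(BJ)/def2-SVP in the gas phase. Free energy is the next column, and in its harmonic form we find a barrier of 19.0 kcal/mol above the separated molecules, in free energy (harmonic, 1 atm) at ωB97M-V/def2-TZVP//B3LYP-D3(BJ)/def2-SVP in the gas phase. The low modes now get their own treatment, which gives a barrier of 19.8 kcal/mol above the separated molecules, in free energy (low modes after Grimme, 1 atm) at ωB97M-V/def2-TZVP//B3LYP-D3(BJ)/def2-SVP in the gas phase.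

The standard state is the remaining choice. Changed over, the harmonic treatment comes to a barrier of 17.1 kcal/mol above the separated molecules, in free energy (harmonic, 1 M) at ωB97M-V/def2-TZVP//B3LYP-D3(BJ)/def2-SVP in the gas phase. The treatment of low modes under that same standard state comes to a barrier of 17.9 kcal/mol above the separated molecules, in free energy (low modes after Grimme, 1 M) at ωB97M-V/def2-TZVP//B3LYP-D3(BJ)/def2-SVP in the gas phase.

Up to here every barrier has the separated molecules as its zero. The two partners also have a minimum at the reactant end of the path, their complex. From that complex the electronic count gives a barrier of 10.3 kcal/mol above the complex of the two partners, in electronic energy at ωB97M-V/def2-TZVP//B3LYP-D3(BJ)/def2-SVP in the gas phase. At the same zero, the free energy with the low modes treated comes to a barrier of 12.2 kcal/mol above the complex of the two partners, in free energy (low modes after Grimme, 1 atm) at ωB97M-V/def2-TZVP//B3LYP-D3(BJ)/def2-SVP in the gas phase.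

How far apart do the two zeros lie? Counted from the complex of the two partners the barrier in electronic energy at B3LYP-D3(BJ)/def2-SVP in the gas phase is 5.2 kcal/mol higher than counted from the separated molecules. One caution: in a basis of this size each partner borrows the other's basis functions once the two are close, which lowers the complex and the transition state by a few kcal/mol against the separated molecules (basis-set superposition).

Where does the step lead? The path ends in the ring on the right of the board. The path shows a -59.6 kcal/mol reaction energy between the minima at the two ends of the path, in electronic energy at B3LYP-D3(BJ)/def2-SVP in the gas phase. We write down a -65.0 kcal/mol reaction energy between the minima at the two ends of the path, in electronic energy at ωB97M-V/def2-TZVP//B3LYP-D3(BJ)/def2-SVP in the gas phase.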